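Seeing `C(#CC#CC/C=C\CCCCCC=C)[C@H]([CH:3]=[CH2:8])O.C1(CCCCC1)[C:9]#[N+:5][O-:1]>>C=CCCCCC/C=C\CC#CC#C[C@@H](O)[C@@H:3]1[CH2:8][C:9](C2CCCCC2)=[N:5][O:1]1`, the forecaster thought of a single transition state for a three-atom dipole adding across the vinyl group. The forecaster was shown the structures, the changing bonds, the method and the questions, but no number. In kind, the step is a cycloaddition of a nitrile oxide to a terminal alkene.

In the substrate, C3 and C8 share the double bond. C8 is the terminal methylene, and C3 bears the carbon with the hydroxyl group. The rest of the chain carries two further alkene units and two triple bonds, and none of their atoms bears a label. In the nitrile oxide, C9 carries the cyclohexyl ring and is joined to N5, which bears O1. C8-C9 and C3-O1 form, C3-C8 becomes single, and C9-N5 goes from triple to double. The product carries a five-membered ring.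

The forecaster expected C8-C9 to be the shorter of the two new bonds at the saddle point. It reasoned that C8 was unhindered and carried the larger orbital coefficient, and that carbon-carbon bonding was the main driving interaction. The forecaster expected O1 to approach the substituted carbon C3 loosely, and it thought C3-O1 should be noticeably longer.

The forecaster judged that simple nitrile oxides adding to ethylene would be the right reference for the barrier. It expected the alkyl groups on the dipole and on the alkene to help slightly. The forecaster argued that the neighbouring hydroxyl group could lean toward the negative charge developing on O1, which should stabilise the transition state a little. The forecaster assumed that dispersion between the cyclohexyl ring and the substrate would lower the energy further. It concluded that these effects should bring the barrier down from that reference.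

Both geometries and energies were taken from OrbMol v2 (a neural network potential). The potential was trained to match ωB97M-V/def2-TZVPD. Geometries and energies both include a correction from a small network trained on similar steps at the potential's target DFT level. Energies are gas-phase electronic energy, measured from the isolated molecules. Across the whole step, the computation returns a -55.3 kcal/mol reaction energy, between the isolated, relaxed molecules of both sides. This step has a barrier that comes to 3.9 kcal/mol. The blind forecast of 10.0 kcal/mol for the barrier ended up 6.1 kcal/mol too high. The path began from a single initial conformer.

The ring bonds formed in the step show C8-C9 measuring 1.51 Å in the path's last minimum and a C3-O1 distance of 1.44 Å at the product end of the path.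

GFN2-xTB gave charges and Wiberg bond orders. The two new bonds have a bond order of 0.29 for C8-C9 at the transition state and a bond order of 0.20 for C3-O1. Among the bonds present on both sides, the computation gives a bond order of 1.67 for C3-C8, a bond order of 2.11 for C9-N5 and a bond order of 1.33 for N5-O1.

For the carbon-carbon bond, the optimised geometry has a C8-C9 distance of 2.15 Å at the saddle. The guess of 2.24 Å for C8-C9 ended up 0.09 Å too long. On the oxygen side, the structure shows a C3-O1 distance of 2.28 Å in the transition state. The forecast of 2.41 Å for C3-O1 proved 0.13 Å too long. Not drawn is a hydrogen bond at all three points, from a hydroxyl hydrogen to O1.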